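Question: for the step `O=[N+]([O-])c1cccc([C:5]#[CH:3])c1.C[S:4][OH:2]>>C[S@:4](/[CH:3]=[CH:5]/c1cccc([N+](=O)[O-])c1)=[O:2]`, which bonds change between which atoms, and how high is its barrier?

The alkyne `[CH:3]#[C:5]c1cccc([N+](=O)[O-])c1` has its triple bond between C5 and C3. C3 is the terminal carbon and bears one hydrogen. C5 bears the benzene ring, and that ring carries a nitro group meta to C5. The partner `C[S:4][OH:2]` is the sulfenic acid: S4 bears a methyl group and O2, and O2 bears H2. The step drawn here, read from left to right, is a syn addition of a sulfenic acid to an alkyne over five centres, giving the vinyl sulfoxide.

On the acid's side, O2-H2 breaks. On the alkyne's side, C5-H2 forms: H2 is bonded to oxygen on the left of the arrow and to the ring-bearing carbon on the right. At the terminal carbon, C3-S4 forms, which joins the sulfur of one molecule to the alkyne carbon of the other. C5-C3, a triple bond in the alkyne, is drawn as a double bond in the product. What is new in the product is this: C3 bears S4 beside its hydrogen, C5 bears the former H2 beside the ring, S4 and the ring stand trans across the double bond, and S4 carries O2 as a doubly bonded sulfoxide oxygen.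

Measured from the separated molecules, the two barriers share one level, B3LYP-D3(BJ)/def2-SVP, which also gave geometries and harmonic frequencies; each gas counts as ideal, 1 atm, 298.15 K; in this class two molecules meet at the saddle point. Three terms lead from the electronic barrier to the free energy of activation: zero-point energy, thermal enthalpy, and minus the temperature times the entropy, each as a change. This step shows 8.8 kcal/mol as electronic barrier and 19.4 kcal/mol in free energy, hence a correction of +10.6 kcal/mol. At the saddle point the two partners travel and tumble as one body; the free motion that is lost shows in the entropy term, +12.3 kcal/mol by itself. 338 steps of the class are counted: their median correction is +10.7 kcal/mol, and four of five run from +9.4 kcal/mol to +12.2 kcal/mol; this step's correction lies inside that range. The class's lesson for a further step: electronic barrier plus 10.7 kcal/mol for the barrier in free energy; a margin of 1.5 kcal/mol covered at least four in five counted steps. For this step the sum is 19.5 kcal/mol, the computed barrier 19.4 kcal/mol: a gap of 0.1 kcal/mol, inside the margin.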